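The reactant `CO[C:5]1=[CH:6][C@@H:8]2[O:11][C:4](=O)[C@H:3]1[C:7](C)=[C:1]2OC` carries a bridge that runs from C8 through O11 and the carbonyl carbon C4 to C3. C3 and C8 each bear one hydrogen. Next to C8 stands C1, which bears a methoxy group and is doubly bonded to C7, and C6, which is doubly bonded to C5. C5 bears a further methoxy group and is joined to C3. C7 carries a methyl group and is also joined to C3. The full step is drawn as `CO[C:5]1=[CH:6][C@@H:8]2[O:11][C:4](=O)[C@H:3]1[C:7](C)=[C:1]2OC>>CO[c:5]1[cH:6][cH:8][c:1](OC)[c:7](C)[cH:3]1.O=[C:4]=[O:11]`. As drawn, from left to right, this step is a retro-Diels-Alder loss of carbon dioxide from the bicyclic adduct of a 2-pyrone and an alkyne. As drawn, two bonds break, C3-C4 and C8-O11, and O11-C4 rises to a double bond in the departing carbon dioxide.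

The forecaster reasoned that the polar C8-O11 should be weaker than C3-C4 and should stretch before it. It reasoned that positive character on C8 would find support from both methoxy-bearing alkene units. It reasoned that negative character on C3 would be unwelcome beside the methoxy-bearing alkene. The forecaster pictured a single concerted transition state and no intermediate. The forecaster judged that this transition state would be central. It reasoned that the new benzene ring and the released carbon dioxide should hold the barrier below that of a step forming no such ring.

For the numbers that follow, barriers are counted from the minimum at the reactant end of the path; unless something else is named they are given in electronic energy, in the gas phase, at B3LYP-D3(BJ)/def2-SVP. By bond order is meant the Wiberg bond order in the IAO basis, by charge the IAO charge. Along the path the eye goes to C3-C4 and C8-O11: 1% into the stretch of the path in which the bonds change, the electronic energy at B3LYP-D3(BJ)/def2-SVP in the gas phase stands at 4.3 kcal/mol above the minimum at the reactant end of the path; C3-C4 is 1.56 Å long (bond order 0.89), C8-O11 is 1.58 Å long (0.81).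

Where does the transition state lie? The transition state lies at 33% of the stretch of the path in which the bonds change. The blind forecast that the transition state would be central does not hold: judged by how far the bond changes have come at the transition state, 36% on average (under 40% early, over 60% late), the transition state is early; the per cent of the stretch says where it lies on the way, which is another measure.

Do C3-C4 and C8-O11 change together or one after the other? The blind forecast that C8-O11 would change before C3-C4 along the path holds: along the path C8-O11 changes before C3-C4. C8-O11 is half changed at 32% of the stretch of the path in which the bonds change, and C3-C4 is half changed at 55% of that stretch. As to the profile, the blind forecast that the path would run in one stage holds: the path has a single stage.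

The climb to the transition state comes out as a barrier in electronic energy above the minimum at the reactant end of the path at ωB97M-V/def2-TZVP//B3LYP-D3(BJ)/def2-SVP in the gas phase that comes to 17.8 kcal/mol. On the path itself the calculation gives a barrier in electronic energy above the minimum at the reactant end of the path at B3LYP-D3(BJ)/def2-SVP in the gas phase that comes to 13.0 kcal/mol. The blind forecast of 26.0 kcal/mol for the barrier in electronic energy above the minimum at the reactant end of the path at B3LYP-D3(BJ)/def2-SVP in the gas phase lies 13.0 kcal/mol over the calculated value.

On the other side of the barrier, C3-C4 and C8-O11 are the bonds to read again: 74% into the stretch of the path in which the bonds change, the electronic energy at B3LYP-D3(BJ)/def2-SVP in the gas phase stands at 7.8 kcal/mol below the minimum at the reactant end of the path; C3-C4 is 2.10 Å long (bond order 0.24), C8-O11 is 2.30 Å long (0.05). The point at 74% of that stretch is not the path's end: its energy stands 43.5 kcal/mol above the minimum at the product end of the path. The step has a -51.3 kcal/mol reaction energy in electronic energy between the minima at the two ends of the path at B3LYP-D3(BJ)/def2-SVP in the gas phase.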